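Question: in the step `CC(=O)/[CH:2]=[N+:3](/C)[O-:6].FC(F)(F)[C:5]#[CH:7]>>CC(=O)[C@@H:2]1[N:3](C)[O:6][C:5](C(F)(F)F)=[CH:7]1`, which bonds change between which atoms, and what does the calculation say of its barrier?

As drawn, from left to right, this step is a 1,3-dipolar cycloaddition of a nitrone to an alkyne.

C2-C7 and O6-C5 have to be made, and these are the two new bonds of the step. Of the bonds already present, C2-N3 drops to a single bond and C7-C5 drops to a double bond. N3-O6 is drawn as a single bond on both sides of the arrow.

In the nitrone `CC(=O)/[CH:2]=[N+:3](/C)[O-:6]`, C2 bears one hydrogen and an acetyl group, attached through its carbonyl carbon, and is doubly bonded to N3. N3 bears a methyl group and the formal positive charge. Its other neighbour, O6, bears the formal negative charge. The reacting chain of this molecule is therefore C2, N3 and O6, with the new bonds at its two ends.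

In the alkyne `FC(F)(F)[C:5]#[CH:7]`, the triple bond runs between C5 and C7. C5 bears the trifluoromethyl group, and C7 is the terminal carbon with its one hydrogen. The drawn connections pair the ends in one way: the terminal carbon C7 joins C2, and C5, the carbon with the trifluoromethyl group, joins O6. The acetyl, methyl and trifluoromethyl groups stay on the atoms that carried them.

New in `CC(=O)[C@@H:2]1[N:3](C)[O:6][C:5](C(F)(F)F)=[CH:7]1` is a ring of five atoms, C2, N3, O6, C5 and C7. C2 now has four single bonds, to its hydrogen, the acetyl group, N3 and C7, and is drawn as a stereocentre. N3 and O6 are neutral, and the double bond of the ring lies between C5 and C7.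

Geometries from B3LYP-D3(BJ)/def2-SVP; on them electronic energies in the gas phase, barriers from the separated molecules.

12.2 kcal/mol at B3LYP/def2-SVP, 4.7 kcal/mol at B3LYP-D3(BJ)/def2-SVP: this step's barrier moves by -7.5 kcal/mol between the two.

That move has a median of -7.7 kcal/mol in its class (194 steps computed alike) and runs from -9.1 kcal/mol to -6.1 kcal/mol in eight of ten: this step lies inside that span.

Add the class's median to a barrier at B3LYP/def2-SVP: in eight of ten or more of these steps the sum lay within 1.6 kcal/mol of the barrier at B3LYP-D3(BJ)/def2-SVP; on a next step of the class allow for as much.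

Tried on this step: 4.5 kcal/mol expected, 4.7 kcal/mol found at B3LYP-D3(BJ)/def2-SVP: off by 0.2 kcal/mol, inside the allowance.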